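`COc1cc2c(ccnc2cc1)C[CH2:1][C@@H:2]1[CH2:8][CH2:7][C@H:4]([CH2:3][CH2:5]1)[NH:6]Cc1cc(Cl)c(cc1)Cl`

Across this step every bond stays in place, the configuration at C2 and at C4 stays as drawn, and the groups on the ring keep their attachments; what alters is the fold of the ring alone. The case is this molecule: `COc1cc2c(ccnc2cc1)C[CH2:1][C@@H:2]1[CH2:8][CH2:7][C@H:4]([CH2:3][CH2:5]1)[NH:6]Cc1cc(Cl)c(cc1)Cl`. A quinoline with a methoxy group on its benzo ring carries, on its pyridine ring, an ethylene link whose end carbon, C1, is bonded to C2. Across the ring, C4 bears N6, a secondary amine whose other arm is a dichlorobenzyl group. The motion is a cyclohexane ring moving out of its chair. The ring runs C2-C5-C3-C4-C7-C8, with C8 bonded back to C2, and the substituted carbons C2 and C4 face each other, with C5 and C3 on one side and C7 and C8 on the other. The quinoline and the dichlorobenzyl group lie outside the moving part and ride on C1 and N6. Behind both energies and geometries stands the neural network potential OrbMol v2. How do C1 and N6 stand on the ring at the outset, what shape does the ring reach, and how deep is its pucker along the way? C1 on C2 is equatorial and N6 on C4 is equatorial in the starting chair. The two minima are a chair and a twist-boat. The total pucker of the ring goes from 0.58 Å in the chair to 0.62 Å in the transition state and to 0.79 Å in the twist-boat. The potential approximates ωB97M-V with def2-TZVPD. What does the passage cost, and where does it end on the energy scale? Gas-phase electronic energy is meant, counted from the starting minimum, where nothing else is named. The ring passes through a saddle point 9.2 kcal/mol above the start in electronic energy and meets a free energy barrier of 11.1 kcal/mol at 298 K (low modes treated after Grimme). The path was traced from one starting conformer. The step ends 3.8 kcal/mol above its start in electronic energy. In free energy at 298 K, end minus start is 5.5 kcal/mol. The twist-boat faces a barrier of 5.4 kcal/mol in electronic energy for the way back. The step ends short of the opposite chair, which was left out.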